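`O=[C:11]1[C@H:2]2[CH:3]=[CH:9][C@@:4](C(F)(F)F)([O:8]1)[C:1](C(F)(F)F)=[CH:10]2>>O=[C:11]=[O:8].FC(F)(F)[c:4]1[cH:9][cH:3][cH:2][cH:10][c:1]1C(F)(F)F`

`CO[C:1]1=[CH:10][C@H:2]2[C:11](=O)[O:8][C@:4]1(C(F)(F)F)[CH:9]=[CH:3]2>>O=[C:11]=[O:8].CO[c:1]1[c:4](C(F)(F)F)[cH:9][cH:3][cH:2][cH:10]1`

Read from left to right, both reactions drawn here are of one class: each is a retro-Diels-Alder loss of carbon dioxide from the bicyclic adduct of a 2-pyrone and an alkyne.

One change separates the two structures: the group on C1, a trifluoromethyl group in the trifluoromethyl member and a methoxy group in the methoxy member. Everything else is shared. Each reactant is a bridged bicycle with two bridgehead carbons, C2 and C4. C2 carries a hydrogen, and C4 carries a trifluoromethyl group in both members. Three bridges join them: C3 and C9, each with one hydrogen and linked by a double bond; C10 and C1, also linked by a double bond; and the lactone bridge, made of C11 with its carbonyl oxygen and the ring oxygen O8. C11 is bonded to C2, and O8 is bonded to C4.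

Two bonds break, C2-C11 and C4-O8, and no bond forms. Those two bonds are what tie the lactone bridge to the carbon skeleton. That bridge leaves as carbon dioxide, with C11 at its centre and O8 as one of its oxygens. The six carbons C1, C2, C3, C4, C9 and C10 remain as a ring and come out as a benzene ring.

Now the position of the changed group. C1 belongs to neither breaking bond, but it is bonded directly to C4, an atom that loses a bond. Through C10 it is two bonds from C2, the other such atom. Besides carbon dioxide, the product is a benzene ring with substituents on the neighbouring carbons C1 and C4: two trifluoromethyl groups in the trifluoromethyl member, a methoxy group and a trifluoromethyl group in the methoxy member.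

A gap is called only where it is larger than 1.0 kcal/mol; the energies at both levels rest on the geometries optimised at B3LYP-D3(BJ)/def2-SVP; the two barriers have the same kind of zero: the reactant at its lowest located minimum; all barriers here are electronic energies in the gas phase.

At B3LYP-D3(BJ)/def2-SVP the barrier is 15.8 kcal/mol for the trifluoromethyl member and 17.2 kcal/mol for the methoxy member; the trifluoromethyl member's is the lower by 1.4 kcal/mol.

The trifluoromethyl member comes to a barrier of 20.9 kcal/mol at ωB97M-V/def2-TZVP, the methoxy member to one of 23.0 kcal/mol; the gap is 2.1 kcal/mol, and the lower barrier is the trifluoromethyl member's.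

The change from B3LYP-D3(BJ)/def2-SVP to ωB97M-V/def2-TZVP moves the trifluoromethyl member's barrier by +5.1 kcal/mol and the methoxy member's by +5.8 kcal/mol; with its sign, as the methoxy member's barrier less the trifluoromethyl member's, the gap reads +1.4 kcal/mol and then +2.1 kcal/mol: a move of 0.7 kcal/mol.

Over 329 counted pairs, made of 247 reactions of this class, barriers move by 4.9 kcal/mol in the median, gaps by 0.2 kcal/mol, each taken without its sign; in eight of ten pairs the gap moves by 0.4 kcal/mol at most; of the 129 pairs whose gap is called at B3LYP-D3(BJ)/def2-SVP, the order at ωB97M-V/def2-TZVP is the same in 118, the reverse in none and too close to call in 11; this pair is among those counted.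

For a further pair of this class, the estimate of the gap at ωB97M-V/def2-TZVP is the gap at B3LYP-D3(BJ)/def2-SVP, to within 0.4 kcal/mol in eight cases of ten; a barrier by itself moves by 4.9 kcal/mol in the median, at least twice as far as a gap (0.2 kcal/mol); these numbers are on the change of level alone, not on how true either level is.

This pair's gap moves by 0.7 kcal/mol, beyond the allowance of 0.4 kcal/mol; the pair's order holds: the trifluoromethyl member has the lower barrier at B3LYP-D3(BJ)/def2-SVP and at ωB97M-V/def2-TZVP.

How often such an estimate holds was counted on some computed cases of the class; for further cases it may hold less often.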